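Here are the bonds to watch in `c1ccc(C[C:1]#[CH:5])nc1.C[S:6][OH:2]>>C[S@@:6](/[CH:5]=[CH:1]/Cc1ccccn1)=[O:2]`: C1-H2 and C5-S6 form, O2-H2 breaks. Where do you find these atoms? On the left, `[CH:5]#[C:1]Cc1ccccn1` carries a carbon-carbon triple bond: C5 is its terminal carbon, and C1 bears the methylene group that links it to a six-membered ring holding one nitrogen. In the other reactant, `C[S:6][OH:2]`, S6 bears a methyl group and O2, and H2 is bonded to O2. On the right, `C[S@:6](=[O:2])/[CH:5]=[CH:1]/Cc1ccccn1` has S6 on C5 and the former H2 on C1, and C1-C5 is drawn as a double bond, as is the formerly single S6-O2.

The step drawn here, read from left to right, is a syn addition of a sulfenic acid to an alkyne over five centres, giving the vinyl sulfoxide.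

You are looking at one saddle point, with the minima on both sides, and all of them were optimised at B3LYP-D3(BJ)/def2-SVP. Every other level in this discussion is a single point on those geometries. Two things are open. How high is the barrier of this step, and what is its reaction energy? And how far do those numbers differ from level to level while the geometries are kept?

What follows is electronic energy at B3LYP-D3(BJ)/def2-SVP in the gas phase, with each barrier counted from the separated molecules, wherever nothing else is named.

Start with the level of the geometry itself. What does the saddle point cost? The calculation gives a 10.8 kcal/mol barrier above the separated molecules, in electronic energy at B3LYP-D3(BJ)/def2-SVP in the gas phase. And the whole way from the reactants to the product? There you have a -25.0 kcal/mol reaction energy between the separate, relaxed molecules of the two sides, in electronic energy at B3LYP-D3(BJ)/def2-SVP in the gas phase.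

Now take the other levels one at a time. What becomes of your barrier at the first of them? This single point comes to a 17.3 kcal/mol barrier above the separated molecules, in electronic energy at B3LYP/6-31G(d)//B3LYP-D3(BJ)/def2-SVP in the gas phase. Going from B3LYP-D3(BJ)/def2-SVP to B3LYP/6-31G(d)//B3LYP-D3(BJ)/def2-SVP, in electronic energy in the gas phase, raises the barrier, counted from the separated molecules, by 6.5 kcal/mol. And the two ends of the step? For those you now have a -24.7 kcal/mol reaction energy between the separate, relaxed molecules of the two sides, in electronic energy at B3LYP/6-31G(d)//B3LYP-D3(BJ)/def2-SVP in the gas phase.

One more single point on those geometries remains. Ask the same two questions. For the saddle point you get an 8.2 kcal/mol barrier above the separated molecules, in electronic energy at PBE0-D3(BJ)/def2-SVP//B3LYP-D3(BJ)/def2-SVP in the gas phase. Going from B3LYP-D3(BJ)/def2-SVP to PBE0-D3(BJ)/def2-SVP//B3LYP-D3(BJ)/def2-SVP, in electronic energy in the gas phase, lowers the barrier, counted from the separated molecules, by 2.6 kcal/mol. For the two ends of the step you get a -29.3 kcal/mol reaction energy between the separate, relaxed molecules of the two sides, in electronic energy at PBE0-D3(BJ)/def2-SVP//B3LYP-D3(BJ)/def2-SVP in the gas phase.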